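`[H]/N=[C:9](\C)[C@H:1](C)[C:5](=O)[OH:6]`

Two bonds have to break, C1-C9 and C5-O6, and one new bond, C9-O6, forms. The reactant `[H]/N=[C:9](\C)[C@H:1](C)[C:5](=O)[OH:6]` carries on C1 a methyl group, the imine carbon C9 and the carboxyl carbon C5, and C5 holds the hydroxyl oxygen O6. In the step `[H]/N=[C:9](\C)[C@H:1](C)[C:5](=O)[OH:6]>>C[CH:1]=[C:5]=O.[H]/N=[C:9](\C)[OH:6]` this hydroxyl group passes from C5 to C9. C9 then leaves C1 as part of `[H]/N=[C:9](\C)[OH:6]`. What remains of the acid is `C[CH:1]=[C:5]=O`, in which C1-C5 rises to a double bond. The atoms C1, C5, O6 and C9 take part in all of these changes, and at the saddle point the reacting atoms form a ring of four atoms. The saddle point and the minima on both sides of it were optimised at B3LYP-D3(BJ)/def2-SVP in the gas phase; every other level enters as a single point on those structures. How high is the barrier of such a fragmentation, and how far does the number depend on the level that is named with it? As for the convention, what follows is electronic energy at B3LYP-D3(BJ)/def2-SVP in the gas phase wherever nothing else is named, with each barrier counted from the minimum at the reactant end of the path. For the climb to the four-membered arrangement the calculation finds an 88.4 kcal/mol barrier in electronic energy above the minimum at the reactant end of the path at B3LYP-D3(BJ)/def2-SVP in the gas phase. The same hybrid taken free of its dispersion term yields an 88.4 kcal/mol barrier in electronic energy above the minimum at the reactant end of the path at B3LYP/def2-SVP//B3LYP-D3(BJ)/def2-SVP in the gas phase. Next in the series stands an 87.9 kcal/mol barrier in electronic energy above the minimum at the reactant end of the path at M06-2X/def2-TZVP//B3LYP-D3(BJ)/def2-SVP in the gas phase. The remaining level returns an 86.9 kcal/mol barrier in electronic energy above the minimum at the reactant end of the path at ωB97M-V/def2-TZVP//B3LYP-D3(BJ)/def2-SVP in the gas phase.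

What lies at the product end of the path? The two fragments come out with a reaction energy of 33.3 kcal/mol in electronic energy between the minima at the two ends of the path at B3LYP-D3(BJ)/def2-SVP in the gas phase. The single points on these minima give a reaction energy of 31.4 kcal/mol in electronic energy between the minima at the two ends of the path at B3LYP/def2-SVP//B3LYP-D3(BJ)/def2-SVP in the gas phase, then a reaction energy of 30.2 kcal/mol in electronic energy between the minima at the two ends of the path at M06-2X/def2-TZVP//B3LYP-D3(BJ)/def2-SVP in the gas phase. The series closes with a reaction energy of 31.6 kcal/mol in electronic energy between the minima at the two ends of the path at ωB97M-V/def2-TZVP//B3LYP-D3(BJ)/def2-SVP in the gas phase.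

The shifts of the barrier are taken in the same order of levels. At B3LYP-D3(BJ)/def2-SVP, in electronic energy, the D3(BJ) dispersion term moves the barrier, counted from the minimum at the reactant end of the path, by 0.0 kcal/mol, which counts as about the same. Set against B3LYP-D3(BJ)/def2-SVP, M06-2X/def2-TZVP//B3LYP-D3(BJ)/def2-SVP moves the barrier, counted from the minimum at the reactant end of the path, by 0.6 kcal/mol, which counts as about the same, both in electronic energy in the gas phase. Set against B3LYP-D3(BJ)/def2-SVP, ωB97M-V/def2-TZVP//B3LYP-D3(BJ)/def2-SVP lowers the barrier, counted from the minimum at the reactant end of the path, by 1.5 kcal/mol, both in electronic energy in the gas phase.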